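`[CH:2]#[N+:5][CH2-:7].CCO[C:8]#[CH:3]>>CCO[C:8]1=[CH:3][CH:2]=[N:5][CH2:7]1`

`[CH:2]#[N+:5][CH2-:7].COC[C:8]#[CH:3]>>COC[C:8]1=[CH:3][CH:2]=[N:5][CH2:7]1`

As drawn, from left to right, either reaction is a 1,3-dipolar cycloaddition of a nitrile ylide to an alkyne.

The two structures differ in one group, which sits directly on C8 of the alkyne, an atom that gains a bond: the ethoxy member carries an ethoxy group, joined to C8 through its oxygen, and the methoxymethyl member a methoxymethyl group, joined to C8 through its methylene carbon. The nitrile ylide is the same in both members: C2, bearing one hydrogen, is triply bonded to N5, which has the positive formal charge, and N5 is singly bonded to the methylene carbon C7, which has the negative one. Each alkyne is terminal, with its hydrogen on C3. In both members C2-C3 forms and C7-C8 forms, and no bond is drawn as breaking. C3-C8 is drawn as a double bond in the products, as is C2-N5. Each product is a neutral five-membered ring containing one nitrogen atom.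

One set of geometries, from B3LYP-D3(BJ)/def2-SVP, serves both levels; all barriers here are electronic energies in the gas phase; no lower barrier is named where the two lie within 1.0 kcal/mol; the zero of both barriers is the separated molecules. At B3LYP-D3(BJ)/def2-SVP one finds a barrier of 7.3 kcal/mol for the ethoxy member and of 5.4 kcal/mol for the methoxymethyl member; between the two lies a gap of 1.9 kcal/mol, the methoxymethyl member being the lower. At ωB97M-V/def2-TZVP, the ethoxy member has a barrier of 9.2 kcal/mol and the methoxymethyl member one of 7.8 kcal/mol: the two lie 1.4 kcal/mol apart, and the methoxymethyl member has the lower barrier. From B3LYP-D3(BJ)/def2-SVP to ωB97M-V/def2-TZVP the ethoxy member's barrier moves by +1.9 kcal/mol and the methoxymethyl member's by +2.4 kcal/mol; with its sign, as the methoxymethyl member's barrier less the ethoxy member's, the gap reads -1.9 kcal/mol and then -1.4 kcal/mol: a move of 0.5 kcal/mol. For the 242 pairs counted in this class, which 245 reactions make up, 2.7 kcal/mol is the median size of a barrier's move and 0.4 kcal/mol that of a gap's; eight of ten gaps move by 0.7 kcal/mol or less; where the gap is called at B3LYP-D3(BJ)/def2-SVP, in 167 pairs, the order holds at ωB97M-V/def2-TZVP in 131, turns in none and is too close to call in 36; this pair is among those counted. For a further pair of this class, take the gap at B3LYP-D3(BJ)/def2-SVP as the estimate of the gap at ωB97M-V/def2-TZVP, usually to within 0.7 kcal/mol; against a gap's 0.4 kcal/mol, a barrier's own median move is 2.7 kcal/mol: twice as much or more; what is counted is what the change of level does to a pair's gap, not the error of either level. The gap of this pair moves by 0.5 kcal/mol, which lies within the 0.7 kcal/mol that covers eight cases of ten; the order of the two holds, with the methoxymethyl member the lower at B3LYP-D3(BJ)/def2-SVP as at ωB97M-V/def2-TZVP.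

How often such an estimate holds was counted on some computed cases of the class; for further cases it may hold less often.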